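Which bonds change when the anion `CC(C)(C)[C:7]1([C:6](=O)[N-:3][Br:9])CC1` reacts, in what sequence, and how high is the barrier?

The anion holds a three-membered carbon ring, and one ring carbon bears a tert-butyl group and an amide carbon. That ring carbon is C7 and the amide carbon is C6. C6 keeps its oxygen and is bonded to N3, which carries the formal negative charge and Br9. The reaction as drawn is `CC(C)(C)[C:7]1([C:6](=O)[N-:3][Br:9])CC1>>CC(C)(C)[C:7]1([N:3]=[C:6]=O)CC1.[Br-:9]`. The step drawn here, read from left to right, is a Hofmann rearrangement of an N-haloamide anion to an isocyanate and a halide ion.

Reading the two sides against each other, C7-N3 forms, C7-C6 breaks and N3-Br9 breaks, while C6-N3 rises to a double bond. C7 therefore changes its partner from C6 to N3, taking the ring and the tert-butyl group with it, and bromine departs as bromide. Two questions are open. Does N3-Br9 go before C7 reaches N3, or do all these changes run at once? And which atoms take up the electrons as bromine departs?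

The anion starts with C7-C6 measuring 1.55 Å at the reactant end of the path and N3-Br9 measuring 1.97 Å. The saddle point has C7-N3 at 2.04 Å and C7-C6 at 1.67 Å and N3-Br9 at 2.56 Å at the transition state. Bond orders are Wiberg bond orders in the IAO basis and charges are IAO charges, at B3LYP-D3(BJ)/ma-def2-SVP (with p functions on hydrogen). How far has each bond come? N3-Br9 has covered 64% of the way to its product bond order at the transition state, C7-N3 has covered 27% of the way to its product bond order, and C7-C6 has covered 32% of the way to its product bond order. The saddle point is central, and on average the three forming and breaking bonds stand at 41% of their change in bond order at the transition state.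

For the sequence, along the path the bonds change in one stage. Along the path N3-Br9 changes before C7-N3, and along the path C7-C6 and C7-N3 change together.

Now the electrons. The anion starts with a charge of -0.12 e on Br9 at the reactant end of the path and a charge of -0.56 e on N3. The saddle point has a charge of -0.71 e on Br9 at the transition state and a charge of -0.34 e on N3.

What remains is the energy. Unless the sentence names something else, read every energy as electronic energy at ωB97M-V/def2-TZVP on geometries from B3LYP-D3(BJ)/ma-def2-SVP (with p functions on hydrogen) in a conductor-like polarizable continuum model of water and every barrier as measured from the reactant at its lowest located minimum; the geometries were optimised in that medium too. The calculation gives a 16.8 kcal/mol barrier in electronic energy above the reactant at its lowest located minimum at ωB97M-V/def2-TZVP//B3LYP-D3(BJ)/ma-def2-SVP (with p functions on hydrogen) in a conductor-like polarizable continuum model of water. The step ends with a reaction energy of -40.7 kcal/mol in electronic energy between the separate, relaxed molecules of the two sides at ωB97M-V/def2-TZVP//B3LYP-D3(BJ)/ma-def2-SVP (with p functions on hydrogen) in a conductor-like polarizable continuum model of water.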